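`C[c:9]1[n:1][n:8][n:2](-c2ccc(-c3ccccn3)cc2)[n:7]1`

Notes to self on this step. Read off the drawing: C9 carries a methyl group, and N2 carries an aryl ring with a pyridyl group at its para position. N1, N8 and N7 carry no substituent. The reactant has a five-membered ring. Going round it, the atoms are C9, N1, N8, N2 and N7. N7 and N1 flank C9; N7 and N8 flank N2.

Reaction as drawn: `C[c:9]1[n:1][n:8][n:2](-c2ccc(-c3ccccn3)cc2)[n:7]1>>C[C:9]#[N+:7][N-:2]c1ccc(-c2ccccn2)cc1.[N:1]#[N:8]`.

As drawn, from left to right, this step is a loss of dinitrogen from a 2,5-disubstituted tetrazole to a nitrile imine.

C9-N1 and N2-N8 break. N1 and N8 leave as dinitrogen, and in the drawn nitrile imine C9-N7 is a triple bond, with a formal positive charge on N7 and a formal negative charge on N2.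

The forecaster reasoned that the negative charge arriving on N2 would spread into the aryl and pyridyl rings. The forecaster thought that this should favour cleavage at N2; N2-N8 should stretch first and C9-N1 should stay largely intact for a while. The forecaster expected a single transition state and no intermediate. The forecaster reasoned that a step close to thermoneutral should put that transition state near the midpoint of the path. The forecaster judged that the barrier should reflect the lost ring and the unfavourable dipole being formed.

Now the path itself, from the reactant end. Unless something else is named, an energy here is an electronic energy at B3LYP-D3(BJ)/def2-SVP in the gas phase, and a barrier is counted from the minimum at the reactant end of the path. Next to that, bond orders are Wiberg bond orders in the IAO basis and charges are IAO charges.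

C9-N1 and N2-N8 are the bonds to watch: at 2% of the stretch of the path in which the bonds change the electronic energy at B3LYP-D3(BJ)/def2-SVP in the gas phase is 11.2 kcal/mol above the minimum at the reactant end of the path, with C9-N1 at 1.37 Å (bond order 1.28), N2-N8 at 1.44 Å (1.15).

Do the bonds change together or one after the other? The blind forecast that N2-N8 would change before C9-N1 along the path holds: along the path C9-N1 lags behind N2-N8. N2-N8 reaches half of its change at 31% of the stretch of the path in which the bonds change, and C9-N1 reaches half of its change at 55% of that stretch.

The blind forecast that the path would run in one stage holds: along the path the bonds change in one stage.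

Where does the transition state lie? The transition state comes at 60% of the stretch of the path in which the bonds change. The blind forecast that the transition state would be central does not hold: judged by how far the bond changes have come, the transition state is late.

How high is it? The transition state has a barrier in electronic energy above the minimum at the reactant end of the path at B3LYP-D3(BJ)/def2-SVP in the gas phase that comes to 38.8 kcal/mol. Beside it stands a barrier in electronic energy above the minimum at the reactant end of the path at ωB97M-V/def2-TZVP//B3LYP-D3(BJ)/def2-SVP in the gas phase that comes to 46.7 kcal/mol. The blind forecast of 42.0 kcal/mol for the barrier in electronic energy above the minimum at the reactant end of the path at B3LYP-D3(BJ)/def2-SVP in the gas phase came out 3.2 kcal/mol too high.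

Then C9-N1 and N2-N8 once more: at 74% of the stretch of the path in which the bonds change the electronic energy at B3LYP-D3(BJ)/def2-SVP in the gas phase is 35.1 kcal/mol above the minimum at the reactant end of the path, with C9-N1 at 2.04 Å (bond order 0.25), N2-N8 at 2.29 Å (0.18).

At 74% of that stretch the path is not yet at its end: the energy there lies 17.2 kcal/mol above the minimum at the product end of the path. The calculation gives a reaction energy of 17.9 kcal/mol in electronic energy between the minima at the two ends of the path at B3LYP-D3(BJ)/def2-SVP in the gas phase. At this level and between these minima, the step is more uphill than the forecaster's guess of close to thermoneutral.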